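`C[Si](C)(C)/[CH:5]=[CH:8]/[CH2:4][B:3](Cl)Cl>>C[Si](C)(C)[C@H:5]([CH:8]=[CH2:4])[B:3](Cl)Cl`

`COc1ccc(/[CH:5]=[CH:8]/[CH2:4][B:3](Cl)Cl)cc1>>COc1ccc([C@@H:5]([CH:8]=[CH2:4])[B:3](Cl)Cl)cc1`

Read from left to right, both reactions drawn here are of one class: each is a 1,3-borotropic shift of an allylboron compound.

Same in the trimethylsilyl member and the 4-methoxyphenyl member: a chain of three carbons, C4, C8 and C5, with boron B3 on its methylene end. B3 carries two chlorines and is bonded to C4, which has two hydrogens. C4 is singly bonded to C8, and C8 is joined to C5 by a double bond drawn trans. C8 and C5 each carry one hydrogen. Both molecules are neutral.

The bond changes are the same for both: B3-C5 forms and B3-C4 breaks, in the same step. C8-C5 drops to a single bond, and C4-C8 rises to a double bond.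

One group differs, and it stands directly on C5, the carbon that gains the bond to B3. In the trimethylsilyl member that group is a silicon with three methyl groups, bonded straight to C5. In the 4-methoxyphenyl member it is a benzene ring bonded to C5 through one ring carbon, with a methoxy group on the ring carbon opposite.

Each product has B3, still with its two chlorines, on C5. C5 also holds the changed group, one hydrogen and C8, and C4 is now a terminal methylene. C5 is a stereocentre in each product, drawn as one enantiomer.

Which barrier is the lower is said only for gaps over 1.0 kcal/mol; the geometries come from B3LYP-D3(BJ)/def2-SVP for both kinds of energy, the harmonic frequencies from the same level; every barrier below is computed at B3LYP-D3(BJ)/def2-SVP in the gas phase; for either member a barrier is the height above the reactant at its lowest located minimum; zero-point-corrected means that the zero-point energy of the harmonic vibrations is added to the electronic energy.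

In electronic energy the barrier is 21.2 kcal/mol for the trimethylsilyl member and 26.3 kcal/mol for the 4-methoxyphenyl member, a gap of 5.1 kcal/mol with the trimethylsilyl member as the lower.

In the zero-point-corrected energy one finds a barrier of 21.0 kcal/mol for the trimethylsilyl member and of 25.8 kcal/mol for the 4-methoxyphenyl member; the trimethylsilyl member's is the lower by 4.8 kcal/mol.

From electronic energy to the zero-point-corrected energy the trimethylsilyl member's barrier moves by -0.2 kcal/mol and the 4-methoxyphenyl member's by -0.5 kcal/mol: the gap (the 4-methoxyphenyl member's barrier less the trimethylsilyl member's) goes from +5.1 kcal/mol to +4.8 kcal/mol and so moves by 0.3 kcal/mol.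

For the 130 pairs counted in this class, which 95 reactions make up, a single barrier moves by a median of 0.5 kcal/mol, the gap of a pair by a median of 0.3 kcal/mol, signs left aside; eight of ten gaps stay within 0.6 kcal/mol; the order that is called in electronic energy, in 88 pairs, stands in the zero-point-corrected energy in 72, is turned round in none and is too close to call in 16; this pair is one of those counted.

Turning to a further pair of the class, carry the gap over from electronic energy to the zero-point-corrected energy unchanged and allow 0.6 kcal/mol, which covers eight cases of ten; the barriers themselves move somewhat further: 0.5 kcal/mol in the median against 0.3 kcal/mol, less than twice as far; how true the harmonic treatment is lies outside these numbers.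

Worked on this pair: a move of 0.3 kcal/mol, within the allowance of 0.6 kcal/mol; the trimethylsilyl member has the lower barrier in electronic energy and in the zero-point-corrected energy alike: the order holds.

How often such an estimate holds was counted on some computed cases of the class; for further cases it may hold less often.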